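Look at the groups in this drawing, `C/[C:5]([C:1](=O)[N:8](C)C)=[CH:9]/O>>C[C:5](=[C:1]=O)[C@H:9](O)[N:8](C)C`: a dimethylamino group on a carbonyl carbon, a methyl group on the alkene carbon next to it, and a hydroxyl group on the other alkene carbon. In this step, as in every member of its class, a carbon-nitrogen bond forms, a carbon-nitrogen bond breaks, a carbon-carbon single bond becomes a double bond and a carbon-carbon double bond becomes a single bond; the members are steps that start from one molecule, all from two public data sets and recomputed here. Membership goes by the changing bonds and by which of them share an atom, not by what else the molecule bears; the largest member has 9 non-hydrogen atoms. What is the reactant, then? It is an amide and an enol in one molecule. N8 carries two methyl groups and is bonded to the carbonyl carbon C1, C1 is bonded to C5, and C5 is joined by a double bond to C9. C5 bears the methyl group; C9 bears the hydroxyl group and one hydrogen. Which bonds change, as you read them off the two sides? N8-C9 forms and N8-C1 breaks. C5-C9 drops to a single bond, and C1-C5 rises to a double bond. What do the reacting atoms look like at the saddle point? There N8, C1, C5 and C9 make up a ring of four atoms. And what do you find in the product? It is a ketene: C1 now has double bonds to C5 and to its oxygen, and C9 is a stereocentre bearing the dimethylamino group, the hydroxyl group, a hydrogen and C5. In this class one molecule passes through the saddle point; level, geometries and harmonic frequencies: B3LYP-D3(BJ)/def2-SVP, gas phase; both barriers count from the minimum at the reactant end of the path. At absolute zero the vibrations still hold energy, the zero-point energy; its change up to the saddle point corrects the electronic barrier. For this step the calculation gives 50.7 kcal/mol in electronic energy and 48.7 kcal/mol with zero-point energy: its correction is -2.0 kcal/mol. The class is counted over 165 steps: their median correction is -1.8 kcal/mol, and four in five of them fall between -2.9 kcal/mol and -1.1 kcal/mol; the step told here lies inside that range. An estimate for a further step of the class: its electronic barrier with 1.8 kcal/mol taken off, give or take 1.1 kcal/mol; at least four counted steps in five bear that out. For this step the median correction gives 48.9 kcal/mol, the computed barrier 48.7 kcal/mol: a gap of 0.2 kcal/mol, inside the margin.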